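`CC(=O)OC[C:9](COC(C)=O)=[C:7]=O.C[C:2]#[CH:5]`

As drawn, the ketene carbon C9 carries two acetoxymethyl groups and is doubly bonded to C7, which is in turn doubly bonded to the oxygen. In the alkyne, C2 bears a methyl group and C5 bears a hydrogen. The reaction under discussion is `CC(=O)OC[C:9](COC(C)=O)=[C:7]=O.C[C:2]#[CH:5]>>CC(=O)OC[C:9]1(COC(C)=O)[C:7](=O)[C:2](C)=[CH:5]1`. The step drawn here, read from left to right, is a [2+2] cycloaddition of a ketene with an alkyne to a cyclobutenone. Two bonds form, C9-C5 and C7-C2. The ring of the drawn product has four atoms. C9-C7 drops to a single bond. C2-C5 is drawn triple on the left and double on the right.

The forecaster judged C7 to be the electrophilic site and C9 the nucleophilic end of the ketene. It reasoned that the alkyne would bond at C7 through C2, because the methyl group would help C2 deliver the electrons, a premise that is probably mistaken, as a methyl group usually makes the far carbon, here C5, the more nucleophilic end. On the forecaster's premise, positive character on C5 should then be quenched as C9 swings in to close C9-C5. One transition state was expected, with C7-C2 ahead of C9-C5. The forecaster pictured a path in two stages, with C7-C2 forming through that transition state and C9-C5 closing in a later region without a second barrier. The forecaster argued that a stiff triple bond would make an alkyne a poorer partner than an alkene, and that the barrier should reflect this. The transition state should be central in the progress of the first bond.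

Unless something else is named, an energy here is an electronic energy at B3LYP-D3(BJ)/def2-SVP in the gas phase, and a barrier is counted from the complex of the two partners. The bond orders are of Wiberg's kind, in the IAO basis and the charges are IAO charges. The atoms to watch along the path are C7 and C2, and C9 and C5. 3% into the stretch of the path in which the bonds change, the electronic energy at B3LYP-D3(BJ)/def2-SVP in the gas phase stands at 17.1 kcal/mol above the complex of the two partners; C9-C5 is 2.79 Å long (bond order 0.01), C7-C2 is 2.31 Å long (0.11).

Where does the transition state lie? The transition state lies at 33% of the stretch of the path in which the bonds change. How high does it stand? The calculation gives a 33.2 kcal/mol barrier in electronic energy above the complex of the two partners at ωB97M-V/def2-TZVP//B3LYP-D3(BJ)/def2-SVP in the gas phase. The path's own profile has a 29.0 kcal/mol barrier in electronic energy above the complex of the two partners at B3LYP-D3(BJ)/def2-SVP in the gas phase. The blind forecast of 31.0 kcal/mol for the barrier in electronic energy above the complex of the two partners at B3LYP-D3(BJ)/def2-SVP in the gas phase lies 2.0 kcal/mol over the calculated value and counts as a hit. On the position of the saddle point, the blind forecast that the transition state would be central holds: judged by how far the bond changes have come at the transition state, 44% on average (under 40% early, over 60% late), the transition state is central; the per cent of the stretch says where it lies on the way, which is another measure.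

Do C7-C2 and C9-C5 change together or one after the other? The blind forecast that C7-C2 would change before C9-C5 along the path holds: along the path C9-C5 lags behind C7-C2. C7-C2 is half changed at 28% of the stretch of the path in which the bonds change, and C9-C5 is half changed at 52% of that stretch. For the shape of the path as a whole, the blind forecast that the path would run in two stages does not hold: the path has a single stage.

The pair to look at now is C9 and C5. 49% into the stretch of the path in which the bonds change, the electronic energy at B3LYP-D3(BJ)/def2-SVP in the gas phase stands at 27.5 kcal/mol above the complex of the two partners; C9-C5 is 2.36 Å long (bond order 0.46), C7-C2 is 1.56 Å long (0.81). The point at 49% of that stretch is not the path's end: its energy stands 63.6 kcal/mol above the minimum at the product end of the path. The calculation gives a reaction energy in electronic energy between the minima at the two ends of the path at B3LYP-D3(BJ)/def2-SVP in the gas phase that comes to -36.1 kcal/mol.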